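In `COC(=O)[C:2]1=[C:8](c2cc(F)cc(F)c2)[CH2:9][C:5](=O)[O:3][CH2:6]1>>COC(=O)[C:2]([C:8](c1cc(F)cc(F)c1)=[CH2:9])=[CH2:6].O=[C:5]=[O:3]`, the bonds that have to break are C9-C5 and C6-O3. The step drawn here, read from left to right, is a retro-hetero-Diels-Alder loss of carbon dioxide from a 3,6-dihydro-2-pyranone to a diene. The reactant's core is a single ring of six atoms, five carbons and one oxygen, with a cyclic ester inside it. The ring runs from C2 through C8, C9, C5, O3 and C6 back to C2, and its one ring double bond lies between C2 and C8. C5 is the carbonyl carbon of the cyclic ester: it bears a doubly bonded oxygen outside the ring and has single bonds to O3 and C9. C9 and C6 are both methylene carbons, C9 bonded to C8 and C6 bonded to C2. C2 carries a methyl ester group through that group's carbonyl carbon. C8 carries a phenyl ring with two fluorine atoms, each meta to the point of attachment. The product side holds two separate molecules. One is an open-chain diene with the carbon sequence C6, C2, C8, C9, in which C6 and C9 are the methylene ends. The other is carbon dioxide, built from C5, O3 and the carbonyl oxygen of the cyclic ester. No new bond joins two atoms that were unbonded in the reactant. C9-C8 rises to a double bond, C2-C6 rises to a double bond, and O3-C5 rises to a double bond. C8-C2 drops to a single bond, and it links the two double bonds of the diene. A reaction energy is the difference between the separate, relaxed molecules of the two sides; all energies are electronic energies in the gas phase; the geometries come from B3LYP-D3(BJ)/def2-SVP and stay the same at both levels. This step's reaction energy reads 3.1 kcal/mol at B3LYP-D3(BJ)/def2-SVP and -3.3 kcal/mol at B3LYP-D3(BJ)/def2-TZVP; that is a shift of -6.4 kcal/mol; the reaction energy's sign turns between the two levels. Within the class, over 492 counted steps, shifts run from -7.1 kcal/mol to -5.9 kcal/mol in eight cases of ten, with a median of -6.4 kcal/mol; this step is among those counted and lies inside that span. As to a further step of the class, the estimate of the reaction energy at B3LYP-D3(BJ)/def2-TZVP is the value at B3LYP-D3(BJ)/def2-SVP less 6.4 kcal/mol, with a margin of 0.7 kcal/mol, as far as that span reaches from the median; such a margin covers the move from one level to the other and says nothing of the error left at the second. Worked on this step, 3.1 kcal/mol less 6.4 kcal/mol makes -3.3 kcal/mol: the value at B3LYP-D3(BJ)/def2-TZVP, to the tenth.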